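The bonds to be made and broken stand in this reaction as drawn, `COC(=O)Oc1cccc[c:4]1[O:6]/[C:8](C)=[N:1]/C>>COC(=O)Oc1cccc[c:4]1[N:1](C)[C:8](C)=[O:6]`: C4-N1 forms and C4-O6 breaks. As drawn, from left to right, this step is a Chapman rearrangement. Does anything enter or leave? Nothing does: you have one molecule on the left and one on the right, with the same atoms on both sides of the arrow. So what is the reactant? You have a benzene ring of six carbons, and two neighbouring ring carbons carry substituents. One of those two is C4. It carries O6, and O6 is the single link between the ring and C8. C8 bears a methyl group and is joined to N1 by a double bond, and N1 carries a methyl group of its own. The reactant therefore holds an open chain running from C4 through O6 and C8 to N1. What stands on the other ring carbon, the one next to C4? An oxygen atom, and through it a carbonate group that ends in a methoxy group. That carbonate group appears unchanged on both sides of the arrow. Now, what happens at the reacting atoms? C4 stays in the ring and changes its partner from O6 to N1. O6-C8 rises to a double bond, and C8-N1 drops to a single bond. What is new in the product? C4 now bears N1, and N1 bears the ring, its methyl group and C8, while C8 is the carbonyl carbon of an amide, with O6 as its oxygen and its methyl group still in place. On geometries from B3LYP-D3(BJ)/def2-SVP throughout: electronic energies in the gas phase, with barriers from the reactant at its lowest located minimum. The barrier of this step: 39.7 kcal/mol at B3LYP-D3(BJ)/def2-SVP; 39.4 kcal/mol at B3LYP-D3(BJ)/def2-TZVP; the move, -0.3 kcal/mol. The 102 steps of its class computed alike show -0.5 kcal/mol in the median for that change, eight of ten between -1.8 kcal/mol and +0.1 kcal/mol: this step lies inside that span. The class's median move, -0.5 kcal/mol, is small: what counts on a next step of this class computed alike is the allowance: the barrier at B3LYP-D3(BJ)/def2-SVP with the median added came within 1.3 kcal/mol of the barrier at B3LYP-D3(BJ)/def2-TZVP in eight of ten or more of these steps. For this step the sum is 39.2 kcal/mol and the barrier at B3LYP-D3(BJ)/def2-TZVP 39.4 kcal/mol: 0.2 kcal/mol apart, within the allowance.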